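How high is the barrier of the step in front of you? Here it is as drawn: `Cc1cc2c(cc1C(=O)N=C(N)N)S(=O)(=O)C(C)(C)[C:2]2=[CH2:7].C[CH:3]C>>Cc1cc2c(cc1C(=O)N=C(N)N)S(=O)(=O)C(C)(C)[C:2]2[CH2:7][CH:3](C)C`. In kind, the step is an addition of a carbon radical to the methylene carbon of a vinyl arene.

Look at the substrate. It holds a five-membered ring made of two arene carbons, the sulfur of the sulfonyl group, a carbon bearing two methyl groups, and the carbon bearing the methylene group. The carbon with the methylene group is C2, and the methylene carbon itself is C7. What does the partner bring? C3 is the radical carbon of the isopropyl radical, and it bears two methyl groups.

Which bonds change? C7-C3 is a new bond. C7-C2 drops to a single bond. Does any bond break outright? None does, as drawn. In the product, the unpaired electron sits on C2, and C2 remains joined to the arene ring.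

So what do you ask of the transition state? How close has C3 come to C7, and how much has the double bond stretched? You find C7-C3 of length 2.35 Å at the transition state, and right beside it C7-C2 at 1.35 Å at the saddle point. Compare C7-C2 at 1.33 Å at the path's start. For the other side of the step you have C7-C2 measuring 1.50 Å at the path's product end and C7-C3 at 1.55 Å at the path's end.

Back to the question you began with: how high? For the energies, the scale is gas-phase free energy (298 K, 1 atm, low modes treated after Grimme), from the complex of both partners. The source of the energies and geometries is OrbMol v2 (a neural network potential). For this step the computation gives a barrier that comes to 7.8 kcal/mol. And where does the step finish? It closes with a reaction energy that comes to -32.0 kcal/mol from start to end of the path. The barrier counts from a single conformer and arrangement of the partners, and a lower one may exist. The potential imitates ωB97M-V in def2-TZVPD.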